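`CS[C:8](=[S:9])[O:4][c:6]1ccccc1C(F)F`

A methylthio group, a doubly bonded sulfur S9 and an oxygen O4 sit on carbon C8, and O4 links C8 to the ring carbon C6, whose neighbour in the ring bears a difluoromethyl group: `CS[C:8](=[S:9])[O:4][c:6]1ccccc1C(F)F>>CS[C:8]([S:9][c:6]1ccccc1C(F)F)=[O:4]`.

The step drawn here, read from left to right, is a 1,3 shift of an aryl group from oxygen to sulfur in O-aryl thiono compounds.

Both molecules are neutral isomers, and each holds one six-membered aromatic ring. In the reactant, the left-hand molecule, S9 is bonded to C8 alone, while O4 has two single bonds, to C8 and to C6. In the product, the right-hand molecule, O4 is bonded to C8 alone, as a carbonyl oxygen, while S9 has two single bonds, to C8 and to C6. The new bond on the product side is C6-S9, and the bond that is gone is C6-O4. O4-C8 rises to a double bond, and C8-S9 drops to a single bond. C6 carries no hydrogen. The difluoromethyl carbon carries one hydrogen and two fluorine atoms.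

Electronic energies in the gas phase are used throughout; the two levels differ in how the energy is computed, not in the structures: the geometries are those of B3LYP-D3(BJ)/def2-SVP; each reaction energy is taken between the reactant and the product, each at its lowest located minimum.

The reaction energy of this step is -11.9 kcal/mol at B3LYP-D3(BJ)/def2-SVP, -13.8 kcal/mol at ωB97M-V/def2-TZVP: the reaction energy shifts by -1.9 kcal/mol.

Among the 253 steps counted for this class, the shift has a median of -1.4 kcal/mol, eight of ten from -1.9 kcal/mol to -1.0 kcal/mol; this step is among those counted and lies at the lower end of that span.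

With a further step of this class in hand, the class's rule gives that step's reaction energy at ωB97M-V/def2-TZVP as the one at B3LYP-D3(BJ)/def2-SVP less 1.4 kcal/mol, give or take 0.5 kcal/mol (how far that span reaches from its median); that margin is on the change of level alone.

For this step the rule yields -11.9 kcal/mol less 1.4 kcal/mol, that is -13.3 kcal/mol; at ωB97M-V/def2-TZVP the calculation gives -13.8 kcal/mol; the difference, 0.5 kcal/mol, is inside the margin; taken over unchanged, the value at B3LYP-D3(BJ)/def2-SVP would lie 1.9 kcal/mol from the one at ωB97M-V/def2-TZVP.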